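Student: For the step in which `C[CH2:8][CH:9](C)[NH:2][CH2:5]N` splits off ethane, how high is the barrier, and does the number stay put when the level of theory is changed?

Tutor: Start with the ring of atoms in which the bonds change. At the saddle point the reacting atoms H5, C5, N2, C9 and C8 form a ring of five atoms. Here is the labelled reaction: `C[CH2:8][CH:9](C)[NH:2][CH2:5]N>>C[CH-:9]/[NH+:2]=[CH:5]\N.C[CH3:8]`. Walk round the ring with it. H5 begins on C5, the carbon that also carries the amino group. C5 is bonded to N2, N2 to C9, and C9 carries the ethyl group through C8. In this step C5-H5 breaks and C9-C8 breaks. C8-H5 forms, so the ethyl group leaves with that hydrogen as `CC`. What stays is `C[CH-:9]/[NH+:2]=[CH:5]\N`, drawn with a negative formal charge on C9, a positive one on N2, and C5-N2 risen to a double bond.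

Two bonds break and one forms, and the remaining fragment is drawn with separated charges. How high is the saddle point above the reactant? How much energy separates the two ends of the path? And what do other levels say about these same structures?

Before any energy, the convention: what follows is electronic energy at B3LYP-D3(BJ)/def2-SVP in the gas phase wherever nothing else is named, with each barrier counted from the minimum at the reactant end of the path. For the climb to the saddle point the calculation gives a barrier of 74.9 kcal/mol in electronic energy above the minimum at the reactant end of the path at B3LYP-D3(BJ)/def2-SVP in the gas phase. Across the whole step it finds a reaction energy of 41.7 kcal/mol in electronic energy between the minima at the two ends of the path at B3LYP-D3(BJ)/def2-SVP in the gas phase.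

Now the other levels, each as a single point on those optimised structures. Take away the dispersion term and the result is a barrier of 75.2 kcal/mol in electronic energy above the minimum at the reactant end of the path at B3LYP/def2-SVP//B3LYP-D3(BJ)/def2-SVP in the gas phase, along with a reaction energy of 39.7 kcal/mol in electronic energy between the minima at the two ends of the path at B3LYP/def2-SVP//B3LYP-D3(BJ)/def2-SVP in the gas phase. As for that term itself, at B3LYP-D3(BJ)/def2-SVP, in electronic energy, the D3(BJ) dispersion term moves the barrier, counted from the minimum at the reactant end of the path, by 0.3 kcal/mol, which counts as about the same.

The remaining level changes both functional and basis set. There the computed values are a barrier of 82.6 kcal/mol in electronic energy above the minimum at the reactant end of the path at M06-2X/def2-TZVP//B3LYP-D3(BJ)/def2-SVP in the gas phase and a reaction energy of 48.2 kcal/mol in electronic energy between the minima at the two ends of the path at M06-2X/def2-TZVP//B3LYP-D3(BJ)/def2-SVP in the gas phase. For the barrier, going from B3LYP-D3(BJ)/def2-SVP to M06-2X/def2-TZVP//B3LYP-D3(BJ)/def2-SVP, in electronic energy in the gas phase, raises the barrier, counted from the minimum at the reactant end of the path, by 7.7 kcal/mol.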